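Start with the drawing, `C[C:7](C)=[O+:9][O-:4].[NH3:1]>>C[C:7](C)([O:9][OH:4])[NH2:1]`, and look at C7: two methyl groups sit on it, and it carries a double bond to O9. The step drawn here, read from left to right, is an addition of an N-H bond across a carbonyl oxide. What are you looking at on the left? One molecule is `C[C:7](C)=[O+:9][O-:4]`, in which O9 bears a formal positive charge and the terminal O4 a formal negative one. The other is ammonia, `[NH3:1]`, whose N1 carries three hydrogens, H1 among them. And on the right? You have one molecule, `C[C:7](C)([O:9][OH:4])[NH2:1]`, with no formal charges, in which C7 bears the two methyl groups, an amino group and a hydroperoxy group. Which bonds are new there? C7-N1 forms, and O4-H1 forms. Which bond is gone? N1-H1 breaks: H1 passes from N1 to O4. C7-O9 drops to a single bond. Each reaction energy is taken between the separate, relaxed molecules of the two sides; the geometries come from B3LYP-D3(BJ)/def2-SVP and stay the same at both levels; the comparison is of electronic energies in the gas phase. For this step the calculation gives a reaction energy of -38.1 kcal/mol at B3LYP/def2-SVP and of -41.9 kcal/mol at B3LYP-D3(BJ)/def2-SVP; that is a shift of -3.8 kcal/mol. In this class, with 41 steps counted, the median shift is -6.8 kcal/mol and eight of ten fall between -8.6 kcal/mol and -5.0 kcal/mol; this step is among those counted and lies over that span. On a further step of the class, its reaction energy at B3LYP/def2-SVP less 6.8 kcal/mol stands for the one at B3LYP-D3(BJ)/def2-SVP, with a margin of 1.8 kcal/mol, as far as that span reaches from the median; it is the shift's spread that the margin measures: how near either level comes to the true value is another matter. Worked on this step, -38.1 kcal/mol less 6.8 kcal/mol makes -44.9 kcal/mol; the calculation at B3LYP-D3(BJ)/def2-SVP has -41.9 kcal/mol; the difference, 3.0 kcal/mol, is outside the margin; the rule aside, 3.8 kcal/mol separates the value at B3LYP/def2-SVP from the value at B3LYP-D3(BJ)/def2-SVP.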